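`C[C@@H:1]([O:8]O)[C@H:2](N)[C:6](=O)O`

Which bonds change in this step, how high is its barrier in two kinds of calculation, and where does that barrier stand among steps of its class? On C1 of the reactant sit a methyl group, a hydrogen and the hydroperoxy group through its oxygen O8; on the neighbouring C2 sit an amino group, a hydrogen and the carboxyl carbon C6: `C[C@@H:1]([O:8]O)[C@H:2](N)[C:6](=O)O>>C/[CH:1]=[CH:2]\N.O=[C:6](O)[O:8]O`. The steps classed with this one are steps that start from one molecule, taken from two public data sets and computed anew; they share one pattern of bonds with it: a carbon-oxygen bond forms, a carbon-carbon bond breaks, a carbon-oxygen bond breaks and a carbon-carbon single bond becomes a double bond. The class takes in which changing bonds share an atom and leaves out all else in a structure; in size the members go up to 10 non-hydrogen atoms.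

The reactant is a four-carbon amino acid, with the hydroperoxy group on the carbon next to the one bearing the amino group. C6 carries a carbonyl oxygen and a hydroxyl group. The reacting atoms make an open chain as drawn: O8 is bonded to C1, C1 to C2, and C2 to C6. In this one step, C2-C6 breaks, C1-O8 breaks, C6-O8 forms between the two ends of the chain, and C1-C2 rises to a double bond. At the saddle point the reacting atoms form a ring of four atoms. The products are two molecules. One is an enamine, in which C1 now bears the methyl group and C2 the amino group, cis across the new double bond as drawn. The other is a peroxy acid, in which C6 now bears O8 beside its carbonyl oxygen and hydroxyl group.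

Electronic energies in the gas phase, barriers from the minimum at the reactant end of the path; both levels on geometries from B3LYP-D3(BJ)/def2-SVP. The barrier of this step: 61.6 kcal/mol at B3LYP-D3(BJ)/def2-SVP; 63.9 kcal/mol at ωB97M-V/def2-TZVP; the move, +2.3 kcal/mol. In its class, 343 steps computed alike, the same change comes to +3.6 kcal/mol in the median and to between +0.9 kcal/mol and +6.6 kcal/mol in eight of ten: this step lies inside that span. The barrier at ωB97M-V/def2-TZVP of a next step computed alike is estimated by its barrier at B3LYP-D3(BJ)/def2-SVP with the class's median added, give or take 3.0 kcal/mol: of the steps counted, eight of ten or more bear that out. With nothing added this step's barrier at B3LYP-D3(BJ)/def2-SVP lies 2.3 kcal/mol from the one at ωB97M-V/def2-TZVP; the class's median brings it to 65.2 kcal/mol, which is 1.3 kcal/mol off: within the allowance. This step is itself among the 343 steps counted.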